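`CC1(C)C[CH:3]([S@:6](C)=[O:1])[CH2:8]1`

Look at what sits on the reacting atoms. C3 is a carbon of a four-membered ring and carries the sulfur S6, which bears a methyl group and the oxygen O1. Its ring neighbour C8 is a methylene carbon that holds H8, and C8 is joined to the ring carbon with the two methyl groups. Here is the step as drawn: `CC1(C)C[CH:3]([S@:6](C)=[O:1])[CH2:8]1>>C[S:6][OH:1].CC1(C)C[CH:3]=[CH:8]1`. As drawn, from left to right, this step is a sulfoxide syn elimination. What must change? You can read it off the drawing: H8-O1 forms, H8-C8 breaks, C3-S6 breaks, and C8-C3 rises to a double bond.

What would you predict from these structures alone? The forecaster reasoned that the four-membered ring would hold H8 and S6 on one side, ready for O1 to take the hydrogen. It expected that arrangement to spare the step a conformational penalty. The transition state should inherit part of the cost of the four-membered ring with its double bond. A carbon-sulfur bond at a secondary ring carbon should add to the climb. The forecaster judged that the ring's help would offset part of those costs. The forecaster reasoned that the products should lie uphill in electronic energy. It expected a carbon-sulfur and a carbon-hydrogen bond to be traded for a carbon-carbon pi bond and an oxygen-hydrogen bond. The sulfur-oxygen bond should lose its polar double-bond character, and the ring should cost more in the product.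

Which number do you quote as the barrier? One convention comes first: what follows is electronic energy at ωB97M-V/def2-TZVP on geometries from B3LYP-D3(BJ)/def2-SVP in the gas phase, with each barrier counted from the reactant at its lowest located minimum, wherever nothing else is named. How high is the saddle point, then? The calculation arrives at a barrier of 40.9 kcal/mol at ωB97M-V/def2-TZVP//B3LYP-D3(BJ)/def2-SVP in the gas phase, in electronic energy, above the reactant at its lowest located minimum. The blind forecast of 32.0 kcal/mol for the barrier in electronic energy above the reactant at its lowest located minimum at ωB97M-V/def2-TZVP//B3LYP-D3(BJ)/def2-SVP in the gas phase was 8.9 kcal/mol too low.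

Now bring in the vibrations. Zero-point energy gives you a barrier of 36.5 kcal/mol at ωB97M-V/def2-TZVP//B3LYP-D3(BJ)/def2-SVP in the gas phase, in electronic energy with zero-point energy, above the reactant at its lowest located minimum. Enthalpy gives you a barrier of 36.6 kcal/mol at ωB97M-V/def2-TZVP//B3LYP-D3(BJ)/def2-SVP in the gas phase, in enthalpy, above the reactant at its lowest located minimum. The free energy of activation is the gap in Gibbs energy between the saddle point and the reactant, the quantity that enters the rate constant of the step. The harmonic treatment gives you a barrier of 36.7 kcal/mol at ωB97M-V/def2-TZVP//B3LYP-D3(BJ)/def2-SVP in the gas phase, in free energy (harmonic, 1 atm), above the reactant at its lowest located minimum. Treat the low modes after Grimme and you have a barrier of 36.4 kcal/mol at ωB97M-V/def2-TZVP//B3LYP-D3(BJ)/def2-SVP in the gas phase, in free energy (low modes after Grimme, 1 atm), above the reactant at its lowest located minimum. What about the standard state? The harmonic treatment then comes to a barrier of 36.7 kcal/mol at ωB97M-V/def2-TZVP//B3LYP-D3(BJ)/def2-SVP in the gas phase, in free energy (harmonic, 1 M), above the reactant at its lowest located minimum. The low modes after Grimme come to a barrier of 36.4 kcal/mol at ωB97M-V/def2-TZVP//B3LYP-D3(BJ)/def2-SVP in the gas phase, in free energy (low modes after Grimme, 1 M), above the reactant at its lowest located minimum.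

Where does the step lead? The path shows a reaction energy of 10.9 kcal/mol at B3LYP-D3(BJ)/def2-SVP in the gas phase, in electronic energy, between the minima at the two ends of the path. The path also shows a reaction energy of 20.3 kcal/mol at ωB97M-V/def2-TZVP//B3LYP-D3(BJ)/def2-SVP in the gas phase, in electronic energy, between the minima at the two ends of the path. The products show a reaction energy of 26.2 kcal/mol at ωB97M-V/def2-TZVP//B3LYP-D3(BJ)/def2-SVP in the gas phase, in electronic energy, between the separate, relaxed molecules of the two sides. The blind forecast of 15.0 kcal/mol for the reaction energy in electronic energy between the separate, relaxed molecules of the two sides at ωB97M-V/def2-TZVP//B3LYP-D3(BJ)/def2-SVP in the gas phase was 11.2 kcal/mol too low.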